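Which bonds have to change when `[BH3-:5][NH3+:8].FC(F)(F)Oc1cccc([CH:7]=[O:2])c1>>[BH2:5][NH2:8].FC(F)(F)Oc1cccc([CH2:7][OH:2])c1` runs, and how high is the barrier to it?

Start with the bonds: H8-O2 and H5-C7 have to form, while H8-N8 and B5-H5 have to break. Now take the left side of the arrow as drawn. The boron-nitrogen molecule is two heavy atoms joined by one bond: B5 carries three hydrogens and a formal negative charge, and N8 carries three hydrogens and a formal positive charge. H5 is one of the hydrogens on B5, and H8 is one of those on N8. The other molecule is a six-membered benzene ring with two groups meta to each other: an aldehyde group, with C7 double-bonded to O2, and a trifluoromethoxy group. That second group bears no label, and none of its bonds changes.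

Follow the two hydrogens. H5 leaves boron and ends on C7, and H8 leaves nitrogen and ends on O2. Boron thus gives its hydrogen to the carbon of the aldehyde group, and nitrogen gives its hydrogen to the oxygen. C7-O2 drops to a single bond. On the right side, C7 carries two hydrogens, the ring and O2, and O2 carries the former H8, so the aldehyde group has become a primary alcohol group. B5 and N8 keep two hydrogens each, and the formal charges of the left side are gone. All of this belongs to one step, with one saddle point between the complex of the two molecules and the products. So the question is how high that saddle point stands.

Each number in a solvent rests on single points at the gas-phase geometries, in electronic energy at B3LYP-D3(BJ)/def2-SVP, and is set against the gas phase; the barrier is counted from the complex of the two partners; up to 0.5 kcal/mol counts as about the same. The calculation gives the transfer of H5 and H8 a barrier of 11.6 kcal/mol in the gas phase. Acetonitrile raises the barrier by 4.4 kcal/mol in the conductor-like model and raises it by 6.0 kcal/mol in SMD. Toluene raises the barrier by 2.4 kcal/mol in the conductor-like model and raises it by 2.5 kcal/mol in SMD. Acetonitrile leaves the barrier 2.0 kcal/mol above where toluene leaves it, both in the conductor-like model. B5 and N8 stay bonded to each other on both sides of the arrow as drawn. Charges are IAO charges. The named atoms are the boron B5 and the nitrogen N8 of the one molecule, the carbon C7 and the oxygen O2 of the aldehyde group, and the hydrogens H5 and H8; at them H8-O2 and H5-C7 form, H8-N8 and B5-H5 break, and C7-O2 drops to a single bond. The named atoms bear about as much charge, whatever its sign, at the transition state as at the reactant end of the path. In every 100 steps computed alike whose named atoms bear about as much charge, signs aside, at the transition state, acetonitrile in the conductor-like model lowers the barrier in 46, raises it in 18 and leaves it about the same in 36: this step belongs to the 18 with the higher barrier; in SMD acetonitrile raises this step's barrier.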